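Exam question: in the step `C/[C:3](=[CH:2]/[C:5](c1cccc([N+](=O)[O-])c1)=[O:4])[O:8][SiH3:7]>>C[C:3](/[CH:2]=[C:5](/c1cccc([N+](=O)[O-])c1)[O:4][SiH3:7])=[O:8]`, which bonds change between which atoms, and what does the barrier of this step say for a next step of its class?

The bond O4-Si7 has to be made and the bond O8-Si7 has to be broken. The step drawn here, read from left to right, is a 1,5-shift of a silyl group between the two oxygens of a silyl enol ether of a 1,3-dicarbonyl compound.

The reactant `C/[C:3](=[CH:2]/[C:5](=[O:4])c1cccc([N+](=O)[O-])c1)[O:8][SiH3:7]` carries the silyl group on O8, and Si7 bears three hydrogens besides O8. O8 is bonded to C3, which also bears a methyl group and is joined by a double bond to C2. C2 bears one hydrogen and is joined by a single bond to C5. C5 is the carbon of a ketone: it holds O4 by a double bond and bears a benzene ring with a nitro group at the meta position. As drawn, O8 and C5 stand on the same side of the C2-C3 double bond, with the methyl group on the opposite side. The atoms O8, C3, C2, C5 and O4 make a chain of five, with the two oxygens at its ends. Si7 passes from one end of this chain to the other. C5-C2 rises to a double bond, and C3-O8 rises to a double bond. O4-C5 drops to a single bond, and C2-C3 drops to a single bond. What is new in the product `C[C:3](=[O:8])/[CH:2]=[C:5](\[O:4][SiH3:7])c1cccc([N+](=O)[O-])c1` is the silyl group on O4, and with it a ketone at C3, which keeps its methyl group. As drawn, O4 and C3 stand on the same side of the C5-C2 double bond.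

On geometries from B3LYP-D3(BJ)/def2-SVP throughout: electronic energies in the gas phase, with barriers from the reactant at its lowest located minimum. -0.7 kcal/mol: by so much this step's barrier moves from M06-2X/def2-TZVP, 4.7 kcal/mol, to ωB97M-V/def2-TZVP, 4.0 kcal/mol. Its class, 100 steps computed alike, has a median of -1.3 kcal/mol for that change, with eight of ten from -1.8 kcal/mol to -0.6 kcal/mol: this step lies inside that span. For a next step of this class computed alike: add the class's median to the barrier at M06-2X/def2-TZVP and allow for 0.7 kcal/mol: in eight of ten or more of these steps the sum lay that near the barrier at ωB97M-V/def2-TZVP. For this step the sum is 3.4 kcal/mol and the barrier at ωB97M-V/def2-TZVP 4.0 kcal/mol: 0.6 kcal/mol apart, within the allowance; with nothing added the two barriers lie 0.7 kcal/mol apart; this step is itself among the 100 steps counted.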